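`CNC(=O)[C:3]([O:7][CH2:6][CH:1]=[CH2:8])=[CH2:5]`

Six atoms make up the ring in which the bonds change, and in the reactant they stand as an open chain: C5, C3, O7, C6, C1, C8. The reaction as drawn is `CNC(=O)[C:3]([O:7][CH2:6][CH:1]=[CH2:8])=[CH2:5]>>CNC(=O)[C:3](=[O:7])[CH2:5][CH2:8][CH:1]=[CH2:6]`. As drawn, from left to right, this step is a Claisen-type [3,3]-sigmatropic rearrangement of an allyl vinyl or allyl aryl ether, sulfide or amine.

Read along that chain, the reactant has C5 as a methylene end, joined by a double bond to C3. C3 also carries the amide group through its carbonyl carbon and is bonded to O7. O7 links C3 to the methylene carbon C6, and C6 is bonded to C1, whose double bond runs to the terminal carbon C8. In the product, O7 stands on C3 as a carbonyl oxygen, C3 is bonded to C5, C5 is bonded to C8, and the double bond lies between C1 and C6. As drawn, C5-C8 forms and O7-C6 breaks. C3-O7 rises to a double bond and C5-C3 drops to a single bond; C6-C1 rises to a double bond and C1-C8 drops to a single bond.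

What the drawing leaves open is the energy of the path and the timing of these changes. The discussion rests on one calculated path. What follows is electronic energy at B3LYP-D3(BJ)/def2-SVP in the gas phase wherever nothing else is named, with each barrier counted from the minimum at the reactant end of the path. The charges are IAO charges and the bond orders are of Wiberg's kind, in the IAO basis.

The atoms to look at along the path are O7 and C6, then C5 and C8. At 26% of the stretch of the path in which the bonds change the electronic energy at B3LYP-D3(BJ)/def2-SVP in the gas phase is 24.5 kcal/mol above the minimum at the reactant end of the path, with C5-C8 at 2.57 Å (bond order 0.13), O7-C6 at 1.79 Å (0.61).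

Where does the transition state lie? The transition state comes at 41% of the stretch of the path in which the bonds change. Judged by how far the bond changes have come at the transition state, 43% on average (under 40% early, over 60% late), the transition state is central; the per cent of the stretch says where it lies on the way, which is another measure. The six reacting atoms there form a boat: they lie roughly as in the boat form of cyclohexane, not as in its chair form.

How high does that saddle point stand? The calculation arrives at a barrier in electronic energy above the minimum at the reactant end of the path at B3LYP-D3(BJ)/def2-SVP in the gas phase that comes to 27.2 kcal/mol. Beside it stands a barrier in electronic energy above the minimum at the reactant end of the path at ωB97M-V/def2-TZVP//B3LYP-D3(BJ)/def2-SVP in the gas phase that comes to 32.7 kcal/mol. The path has a single stage.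

Do O7-C6 and C5-C8 change together or one after the other? Along the path O7-C6 changes before C5-C8. Each bond has its own midpoint: O7-C6 reaches half of its change at 36% of the stretch of the path in which the bonds change, while C5-C8 reaches half of its change at 57% of that stretch. At the saddle point, O7-C6 is further along than C5-C8 at the transition state.

C5-C8 and O7-C6 are again the bonds to look at, now on the product side of the saddle point. At 96% of the stretch of the path in which the bonds change the electronic energy at B3LYP-D3(BJ)/def2-SVP in the gas phase is 1.2 kcal/mol below the minimum at the reactant end of the path, with C5-C8 at 1.70 Å (bond order 0.89), O7-C6 at 2.45 Å (0.03). The point at 96% of that stretch is not the path's end: its energy stands 18.3 kcal/mol above the minimum at the product end of the path. The step has a reaction energy in electronic energy between the minima at the two ends of the path at B3LYP-D3(BJ)/def2-SVP in the gas phase that comes to -19.5 kcal/mol.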